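Question: which bonds change in this step, and what does the calculation give for its barrier? On the left of `COC(OC)[CH2:4][CH2:2][S@:8](C)=[O:9]>>COC(OC)[CH:4]=[CH2:2].C[S:8][OH:9]`, the sulfur S8 carries a methyl group and the oxygen O9 and sits on the methylene carbon C2, while the neighbouring carbon C4 carries H4, a second hydrogen and an acetal carbon with two methoxy groups. The step drawn here, read from left to right, is a sulfoxide syn elimination. S8 is drawn as a stereocentre, with its configuration given in the reactant `COC([CH2:4][CH2:2][S@:8](C)=[O:9])OC`. H4 passes from C4 to O9: the H4-C4 bond breaks and the H4-O9 bond forms. The C2-S8 bond breaks in the same step, C4-C2 rises to a double bond, and S8-O9 drops to a single bond. One product is the alkene `[CH2:2]=[CH:4]C(OC)OC`, in which C2 is a methylene end and C4 bears the acetal carbon. The other product, `C[S:8][OH:9]`, is methanesulfenic acid, with the methyl group on S8 and the former H4 on O9. The level is B3LYP-D3(BJ)/def2-SVP throughout, and the kind of energy is electronic; a solvent model enters by single points alone, on the geometries optimised in the gas phase; a barrier is counted from the reactant at its lowest located minimum. For this step the calculation gives a barrier of 22.4 kcal/mol in the gas phase and of 25.3 kcal/mol in a conductor-like polarizable continuum model of acetonitrile: a change of +2.9 kcal/mol. Across the 106 steps counted in this class, this change of medium moves the barrier by +2.0 kcal/mol in the median; +0.8 kcal/mol to +3.0 kcal/mol covers eight of ten steps; this step, itself counted, lies within that span. When a further step of the class is taken up, the estimate of the barrier in the conductor-like model of acetonitrile is the value in the gas phase plus 2.0 kcal/mol; that estimate has a margin of 1.2 kcal/mol (so far does the span reach from its median); the margin takes up the spread of the shift: how near a continuum model comes to a real solvent is another matter; with 1.2 kcal/mol of margin on 2.0 kcal/mol, eight cases of ten share the sign of the shift, while its size runs from +0.8 kcal/mol to +3.0 kcal/mol. For the step at hand, 22.4 kcal/mol plus 2.0 kcal/mol gives 24.4 kcal/mol, beside 25.3 kcal/mol computed in the conductor-like model of acetonitrile; the gap, 0.9 kcal/mol, lies inside the margin; with nothing added the gap would be 2.9 kcal/mol. B3LYP-D3(BJ)/def2-SVP puts this step's gas-phase barrier too low: on the same geometries ωB97M-V/def2-TZVP gives 34.5 kcal/mol.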